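Let us begin with the drawing, and you read along with me: `C[C@@H]1[C@@H](CO)[C@@H:4]2[CH:1]=[N:3][C@H:6]1[N:8]=[N:9]2>>C[C@@H]1[C@@H](CO)[CH:4]=[CH:1][N:3]=[CH:6]1.[N:9]#[N:8]`. What sits on the reacting atoms? C4 and C6 are the two bridgeheads of the bicycle. C4 carries N9 and C1, and its third ring neighbour bears the hydroxymethyl group. C6 carries N8 and N3, and its third ring neighbour bears the methyl group. C1 and N3 share a double bond, and so do N8 and N9.

What has to change? C4-N9 breaks and N8-C6 breaks. The two nitrogens leave as `[N:9]#[N:8]`, and N9-N8 becomes its triple bond. C4-C1 rises to a double bond, C6-N3 rises to a double bond, and N3-C1 drops to a single bond. What stays behind is the six-membered ring `C[C@H]1C=NC=C[C@@H]1CO`, with the methyl and hydroxymethyl groups still on their carbons.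

As drawn, from left to right, this step is a retro-Diels-Alder loss of dinitrogen from the bridged adduct of an azine and an alkene or allene.

You find the saddle point and the minima on both sides optimised at B3LYP-D3(BJ)/def2-SVP, and every other level is a single point on those geometries. Two questions are open. How high is the barrier to losing dinitrogen? And how far does that number differ from level to level?

Keep one convention in mind: unless something else is named, barriers are counted from the reactant at its lowest located minimum and given in electronic energy, in the gas phase, at B3LYP-D3(BJ)/def2-SVP.

What does another basis set do on its own? In the calculation, with B3LYP-D3(BJ)/def2-SVP as the reference, B3LYP-D3(BJ)/def2-TZVP//B3LYP-D3(BJ)/def2-SVP gives a barrier, counted from the reactant at its lowest located minimum, that is 1.6 kcal/mol lower, in electronic energy in the gas phase. What about a level with another functional as well? Here, with B3LYP-D3(BJ)/def2-SVP as the reference, M06-2X/def2-TZVP//B3LYP-D3(BJ)/def2-SVP gives a barrier, counted from the reactant at its lowest located minimum, that is 2.1 kcal/mol higher, in electronic energy in the gas phase. Take the next functional on the same basis set, and with B3LYP-D3(BJ)/def2-SVP as the reference, ωB97M-V/def2-TZVP//B3LYP-D3(BJ)/def2-SVP gives a barrier, counted from the reactant at its lowest located minimum, that is 3.5 kcal/mol higher, in electronic energy in the gas phase. And the last level, with yet another basis set? Computed this way, with B3LYP-D3(BJ)/def2-SVP as the reference, ωB97X-D/6-311+G(d,p)//B3LYP-D3(BJ)/def2-SVP gives a barrier, counted from the reactant at its lowest located minimum, that is 3.9 kcal/mol higher, in electronic energy in the gas phase.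

Now you can have the barriers themselves, in the same order, with the geometry's own level at the head. On the geometries optimised at B3LYP-D3(BJ)/def2-SVP, the saddle point's and those of the minima on both sides, the barrier in electronic energy above the reactant at its lowest located minimum in the gas phase comes to 9.5 kcal/mol at B3LYP-D3(BJ)/def2-SVP, 7.9 kcal/mol at B3LYP-D3(BJ)/def2-TZVP, 11.6 kcal/mol at M06-2X/def2-TZVP, 13.0 kcal/mol at ωB97M-V/def2-TZVP and 13.4 kcal/mol at ωB97X-D/6-311+G(d,p).

What about the two ends of the step, taken in that order again? You start from a reaction energy that comes to -28.8 kcal/mol between the separate, relaxed molecules of the two sides, in electronic energy at B3LYP-D3(BJ)/def2-SVP in the gas phase. Beside it stands a reaction energy that comes to -35.5 kcal/mol between the separate, relaxed molecules of the two sides, in electronic energy at B3LYP-D3(BJ)/def2-TZVP//B3LYP-D3(BJ)/def2-SVP in the gas phase. Then comes a reaction energy that comes to -35.5 kcal/mol between the separate, relaxed molecules of the two sides, in electronic energy at M06-2X/def2-TZVP//B3LYP-D3(BJ)/def2-SVP in the gas phase. Next you have a reaction energy that comes to -33.4 kcal/mol between the separate, relaxed molecules of the two sides, in electronic energy at ωB97M-V/def2-TZVP//B3LYP-D3(BJ)/def2-SVP in the gas phase. The series closes with a reaction energy that comes to -31.7 kcal/mol between the separate, relaxed molecules of the two sides, in electronic energy at ωB97X-D/6-311+G(d,p)//B3LYP-D3(BJ)/def2-SVP in the gas phase.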